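`CCC/[C:7](C)=[S+:8]/[O-:1].c1coc([C:4]#[CH:3])n1`

In the sulfine partner, C7 carries a propyl chain and a methyl group and is double-bonded to S8. S8 bears O1; as drawn, S8 has a positive formal charge and O1 a negative one. The alkyne partner has a triple bond between C3 and C4. C3 is the terminal carbon and carries one hydrogen; C4 carries an oxazole ring, attached through the ring carbon that stands between the ring oxygen and the ring nitrogen. The step is drawn as `CCC/[C:7](C)=[S+:8]/[O-:1].c1coc([C:4]#[CH:3])n1>>CCC[C@@:7]1(C)[S:8][O:1][C:4](c2ncco2)=[CH:3]1`. As drawn, from left to right, this step is a 1,3-dipolar cycloaddition of a sulfine (a thiocarbonyl oxide) to an alkyne.

The product `CCC[C@:7]1(C)[CH:3]=[C:4](c2ncco2)[O:1][S:8]1` holds a ring of five atoms, with C7, S8, O1, C4 and C3 in sequence around it. The sulfine supplies three of these atoms, C7, S8 and O1, and the alkyne supplies two, C3 and C4. As drawn, the carbon end of the sulfine meets the hydrogen-bearing alkyne carbon, and the oxygen end meets the carbon that bears the oxazole ring. Two bonds form, C7-C3 and O1-C4. Every other bond of the new ring is already present in the reactants. C7-S8, a double bond on the left of the arrow, is a single bond on the right, and C3-C4, a triple bond on the left, is a double bond on the right. S8-O1 is drawn as a single bond on both sides, and S8 and O1 carry no formal charge in the product. The propyl and methyl groups stay on C7, so C7 in the product bears four different substituents.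

Two questions stay open at this stage. Where along the path does the transition state lie, and how high is it? Do C7-C3 and O1-C4 change together, or one after the other?

Two conventions apply to what comes next. Unless something else is named, an energy here is an electronic energy at B3LYP-D3(BJ)/def2-SVP in the gas phase, and a barrier is counted from the complex of the two partners. By bond order is meant the Wiberg bond order in the IAO basis, by charge the IAO charge.

Attention goes to the two gaps at which bonds form, C7 to C3 and O1 to C4. At 3% of the stretch of the path in which the bonds change the electronic energy at B3LYP-D3(BJ)/def2-SVP in the gas phase is 13.1 kcal/mol above the complex of the two partners, with C7-C3 at 2.50 Å (bond order 0.08), O1-C4 at 2.71 Å (0.05).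

The next thing to locate is the highest point of the path. The transition state comes at 29% of the stretch of the path in which the bonds change, and judged by how far the bond changes have come, the transition state is early. The calculation assigns this saddle point a barrier in electronic energy above the complex of the two partners at B3LYP-D3(BJ)/def2-SVP in the gas phase that comes to 20.1 kcal/mol. Beside it stands a barrier in electronic energy above the complex of the two partners at ωB97M-V/def2-TZVP//B3LYP-D3(BJ)/def2-SVP in the gas phase that comes to 27.4 kcal/mol.

Which of the two new bonds has come further there? C7-C3 is further along than O1-C4 at the transition state.

The order of events along the whole path remains. Along the path the bonds change in one stage, and along the path O1-C4 lags behind C7-C3. Each of the two bonds also has its own place on the stretch. C7-C3 reaches half of its change at 32% of the stretch of the path in which the bonds change, and O1-C4 reaches half of its change at 67% of that stretch.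

The same two distances are read again at the close of the stretch. At 99% of the stretch of the path in which the bonds change the electronic energy at B3LYP-D3(BJ)/def2-SVP in the gas phase is 33.5 kcal/mol below the complex of the two partners, with C7-C3 at 1.54 Å (bond order 0.98), O1-C4 at 1.44 Å (0.98). At 99% of that stretch the path is not yet at its end: the energy there lies 19.4 kcal/mol above the minimum at the product end of the path. This step has a reaction energy of -52.9 kcal/mol in electronic energy between the minima at the two ends of the path at B3LYP-D3(BJ)/def2-SVP in the gas phase. Oxidised sulfur needs a larger basis than def2-SVP. With the geometries unchanged, a better level, ωB97M-V/def2-TZVP, gives this step a reaction energy of -45.9 kcal/mol.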